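Bonds to make and break in `CC/[C:3](=[N:9]\CC(=O)OC)[N:7](C)[C:8](C)=O>>CC/[C:3]([N:9](CC(=O)OC)[C:8](C)=O)=[N:7]\C`: C8-N9 forms and C8-N7 breaks. C8 is the acetyl carbon; it keeps its methyl group and its carbonyl oxygen, and only its nitrogen partner changes. On the left, N7 carries a methyl group and the acetyl group, while N9, joined to C3 by the double bond, carries the arm that ends in the methyl ester. On the right, the acetyl group stands on N9 beside that ester arm, and N7 with its methyl group is the doubly bonded nitrogen. So N7-C3 rises to a double bond and C3-N9 drops to a single bond. C3 keeps its ethyl group throughout.

The step drawn here, read from left to right, is a 1,3-shift of an acyl group between the two nitrogens of an amidine.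

The saddle point and the minima on both sides were optimised at B3LYP-D3(BJ)/def2-SVP in the gas phase; every other level here is a single point on those same structures. How high is the barrier for carrying C8 across from N7 to N9? How far does that number differ from level to level, with the structures left alone? And what does the reaction energy come to at each level?

For reading the numbers: what follows is electronic energy at B3LYP-D3(BJ)/def2-SVP in the gas phase, with each barrier counted from the reactant at its lowest located minimum, wherever nothing else is named.

Shifts come before barriers, each taken from the level that supplied the structures. Start with the same basis set and the dispersion term removed. At B3LYP-D3(BJ)/def2-SVP, in electronic energy, the D3(BJ) dispersion term moves the barrier, counted from the reactant at its lowest located minimum, by 0.4 kcal/mol: the two values count as about the same. Next, keep the dispersion term and change the basis set. With B3LYP-D3(BJ)/def2-SVP as the reference, B3LYP-D3(BJ)/6-31G(d)//B3LYP-D3(BJ)/def2-SVP moves the barrier, counted from the reactant at its lowest located minimum, by no more than 0.7 kcal/mol, in electronic energy in the gas phase: the two values count as about the same. Three single points remain, all with a second functional and each with its own basis set. With B3LYP-D3(BJ)/def2-SVP as the reference, M06-2X/6-31G(d)//B3LYP-D3(BJ)/def2-SVP gives a barrier, counted from the reactant at its lowest located minimum, that is 3.4 kcal/mol higher, in electronic energy in the gas phase. On the next basis set, with B3LYP-D3(BJ)/def2-SVP as the reference, M06-2X/6-311+G(d,p)//B3LYP-D3(BJ)/def2-SVP gives a barrier, counted from the reactant at its lowest located minimum, that is 2.6 kcal/mol higher, in electronic energy in the gas phase. And for the last of the three, with B3LYP-D3(BJ)/def2-SVP as the reference, M06-2X/def2-TZVP//B3LYP-D3(BJ)/def2-SVP gives a barrier, counted from the reactant at its lowest located minimum, that is 3.0 kcal/mol higher, in electronic energy in the gas phase.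

Now the barriers themselves, in the same order. The anchor value is a barrier of 29.6 kcal/mol at B3LYP-D3(BJ)/def2-SVP in the gas phase, in electronic energy, above the reactant at its lowest located minimum. Removing the dispersion term leaves a barrier of 29.2 kcal/mol at B3LYP/def2-SVP//B3LYP-D3(BJ)/def2-SVP in the gas phase, in electronic energy, above the reactant at its lowest located minimum. The changed basis set gives a barrier of 30.3 kcal/mol at B3LYP-D3(BJ)/6-31G(d)//B3LYP-D3(BJ)/def2-SVP in the gas phase, in electronic energy, above the reactant at its lowest located minimum. The second functional opens with a barrier of 33.0 kcal/mol at M06-2X/6-31G(d)//B3LYP-D3(BJ)/def2-SVP in the gas phase, in electronic energy, above the reactant at its lowest located minimum. Its next basis set carries a barrier of 32.2 kcal/mol at M06-2X/6-311+G(d,p)//B3LYP-D3(BJ)/def2-SVP in the gas phase, in electronic energy, above the reactant at its lowest located minimum. Last comes a barrier of 32.6 kcal/mol at M06-2X/def2-TZVP//B3LYP-D3(BJ)/def2-SVP in the gas phase, in electronic energy, above the reactant at its lowest located minimum.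

That leaves the two ends of the step, the acetyl group on N7 and the acetyl group on N9. The anchor level has a -1.0 kcal/mol reaction energy at B3LYP-D3(BJ)/def2-SVP in the gas phase, in electronic energy, between the reactant and the product, each at its lowest located minimum. Removing the dispersion term gives a -1.1 kcal/mol reaction energy at B3LYP/def2-SVP//B3LYP-D3(BJ)/def2-SVP in the gas phase, in electronic energy, between the reactant and the product, each at its lowest located minimum. The changed basis set gives a -0.8 kcal/mol reaction energy at B3LYP-D3(BJ)/6-31G(d)//B3LYP-D3(BJ)/def2-SVP in the gas phase, in electronic energy, between the reactant and the product, each at its lowest located minimum. The second functional brings a -1.4 kcal/mol reaction energy at M06-2X/6-31G(d)//B3LYP-D3(BJ)/def2-SVP in the gas phase, in electronic energy, between the reactant and the product, each at its lowest located minimum, a -1.2 kcal/mol reaction energy at M06-2X/6-311+G(d,p)//B3LYP-D3(BJ)/def2-SVP in the gas phase, in electronic energy, between the reactant and the product, each at its lowest located minimum and a -1.4 kcal/mol reaction energy at M06-2X/def2-TZVP//B3LYP-D3(BJ)/def2-SVP in the gas phase, in electronic energy, between the reactant and the product, each at its lowest located minimum.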